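`C/[N+:2]([CH2-:1])=[CH:3]\[C:6](C)=[O:10].CC(=O)N[CH:9]=[CH2:4]>>CC(=O)N[C@H:9]1[CH2:1][N:2](C)[C@@H:3]([C:6](C)=[O:10])[CH2:4]1`

`CC(=O)/[CH:3]=[N+:2](\C)[CH2-:1].C[CH:9]=[CH2:4]>>CC(=O)[C@@H:3]1[N:2](C)[CH2:1][C@H:9](C)[CH2:4]1`

The pair shown is made of two reactions of a single class: each time, from left to right as drawn, a 1,3-dipolar cycloaddition of an azomethine ylide to an alkene.

One change between the two: the acetamido member has an acetamido group on C9, the methyl member a methyl group there. Each left-hand side is two molecules. One is the same azomethine ylide in both members: C1 is a methylene carbon with the formal negative charge, N2 has the formal positive charge and a double bond to C3, and C3 bears an acetyl group, with C6 as its carbonyl carbon and O10 as its oxygen. The other is the alkene, with C4 as its methylene end and C9 as the carbon that bears the varied group. Each right-hand side is a single molecule with a five-membered ring. That ring runs through C1, N2, C3, C4 and C9. Two bonds form in both members: C3-C4 and C1-C9. C4-C9 drops to a single bond. The double bond at N2 is gone as well, and so are both formal charges. C9 is one of the atoms whose bonds change, so the varied group sits directly on such an atom on both sides: through its nitrogen in the acetamido member, through its carbon in the methyl member.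

Which member has the lower, that is the more negative, reaction energy is said only for differences above 1.0 kcal/mol; the structures of reactants and products were optimised once, at B3LYP-D3(BJ)/def2-SVP, and both levels use them; neither the kind of energy nor the medium changes: each number is an electronic reaction energy in the gas phase; right-hand side less left-hand side, taken between the separate, relaxed molecules of the two sides: that is either member's reaction energy.

The acetamido member has a reaction energy of -51.6 kcal/mol at B3LYP-D3(BJ)/def2-SVP, the methyl member one of -53.1 kcal/mol, so that the methyl member lies 1.5 kcal/mol lower.

The reaction energies at B3LYP-D3(BJ)/def2-TZVP are -44.5 kcal/mol (the acetamido member) and -46.9 kcal/mol (the methyl member): a difference of 2.4 kcal/mol, and the methyl member lies lower.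

The difference, the methyl member's reaction energy less the acetamido member's, is itself a reaction energy: that of a formal exchange, the methyl member's reaction run forwards and the acetamido member's run backwards.

The acetamido member's reaction energy shifts by +7.1 kcal/mol between B3LYP-D3(BJ)/def2-SVP and B3LYP-D3(BJ)/def2-TZVP; the methyl member's shifts by +6.2 kcal/mol; that takes the difference from -1.5 kcal/mol to -2.4 kcal/mol: a change of 0.9 kcal/mol.

For this class the count runs over 603 pairs, which draw on 487 reactions: the median sizes are 6.9 kcal/mol for the shift of a reaction energy and 0.5 kcal/mol for the change of a difference; in eight pairs out of ten the change stays at 1.1 kcal/mol or less; a lower member is named at B3LYP-D3(BJ)/def2-SVP in 488 pairs; at B3LYP-D3(BJ)/def2-TZVP that member stays lower in 441, gives way in none, and the call is too close in 47; this pair was itself counted for the class.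

If a pair is a new one of this class, take the difference at B3LYP-D3(BJ)/def2-TZVP to be its value at B3LYP-D3(BJ)/def2-SVP: within 1.1 kcal/mol of that value eight times out of ten; the lower member stays the lower in 441 of 488 pairs that can be ranked; a difference changes by 0.5 kcal/mol in the median, a reaction energy on its own shifts by 6.9 kcal/mol: at least twice as much; whether either level is right in itself, these counts do not say.

Carried over unchanged, this pair's difference would be off by 0.9 kcal/mol, within the 1.1 kcal/mol allowed; and the methyl member keeps the lower reaction energy from B3LYP-D3(BJ)/def2-SVP to B3LYP-D3(BJ)/def2-TZVP.

How often such an estimate holds was counted on some computed cases of the class; for further cases it may hold less often.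

The reaction energies are better taken from ωB97M-V/def2-TZVP, which on the same geometries gives -58.4 kcal/mol for the acetamido member and -60.8 kcal/mol for the methyl member.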